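How long is the bond that has to give in this ring by the time the system reaches its saddle point? Let us put the step on the board and read it slowly: `C[Si](C)(C)[C:7]1=[CH:5][O:2][C@@H:4]1C>>C[Si](C)(C)/[C:7](=[CH:4]\C)[CH:5]=[O:2]`.

The step drawn here, read from left to right, is a four-electron ring opening of a 2H-oxete.

The molecule on the left holds a four-membered ring. Going round it we meet O2, C4, C7 and C5, and the ring closes with the bond from C5 back to O2. C5 and C7 share the double bond. C5 carries a hydrogen, C7 carries the trimethylsilyl group, and C4 carries a methyl group and a hydrogen. The molecule on the right has no ring at all: it is an open chain with a carbonyl group and a carbon-carbon double bond.

Now we compare the two drawings bond by bond. O2-C4 breaks, and it is the one bond that does. O2-C5 rises to a double bond, C7-C4 rises to a double bond, and C5-C7 drops to a single bond. No new bond forms between atoms that were apart. That leaves us with open questions. How far has the breaking bond stretched at the saddle point? Have the three other bonds moved with it? Does O2 take up electrons as it parts from C4? And how high is the climb?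

We start with the length. The optimised structure has O2-C4 at 1.48 Å at the reactant end of the path, and the climb ends with O2-C4 at 2.01 Å at the transition state.

Length says nothing directly about the electrons, and for those we need a second measure: charges are IAO charges and bond orders are Wiberg bond orders in the IAO basis, at B3LYP-D3(BJ)/def2-SVP. O2-C4 has made 50% of its change in bond order at the transition state, with O2-C4 with a bond order of 0.49. For the three remaining bonds, the transition state carries O2-C5 with a bond order of 1.41, C7-C4 with a bond order of 1.24 and C5-C7 with a bond order of 1.46.

On to the two atoms that part company. The oxygen carries -0.38 e on O2 at the reactant end of the path and -0.44 e on O2 at the transition state. Its former partner carries 0.13 e on C4 at the reactant end of the path and 0.13 e on C4 at the transition state.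

Where does this point lie between the two ends? The saddle point is central. Does anything interrupt the way there? The path has a single stage.

Now the height, and we fix our convention: what follows is electronic energy at ωB97M-V/def2-TZVP on geometries from B3LYP-D3(BJ)/def2-SVP in the gas phase wherever nothing else is named, with each barrier counted from the reactant at its lowest located minimum. The calculation gives a 25.7 kcal/mol barrier in electronic energy above the reactant at its lowest located minimum at ωB97M-V/def2-TZVP//B3LYP-D3(BJ)/def2-SVP in the gas phase. Where does the step end? Computed for the open chain against the ring, we write down a reaction energy in electronic energy between the separate, relaxed molecules of the two sides at ωB97M-V/def2-TZVP//B3LYP-D3(BJ)/def2-SVP in the gas phase that comes to -20.5 kcal/mol.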